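The groups on the reacting atoms can be read directly from `c1ccc([C:6]#[N+:2][N-:7][C:5](C2CCC2)=[CH2:3])cc1>>c1ccc([C:6]2=[N:2][N:7]=[C:5](C3CCC3)[CH2:3]2)cc1`: a phenyl ring sits on C6, a cyclobutyl group sits on C5, and C3 is a methylene end carrying two hydrogens. N2 and N7 bear no group at all; each is bonded to atoms of the chain alone. C6 has two neighbours, N2 and a carbon of the phenyl ring, while C5 has three, N7, C3 and a carbon of the cyclobutyl group. The reactant is an open chain whose atoms run in the sequence C6, N2, N7, C5, C3. C6 is triple-bonded to N2, which carries a positive formal charge; N7 carries a negative formal charge and is singly bonded to C5; C5 is double-bonded to C3. The drawing marks one bond that forms and none that breaks. The new bond C6-C3 forms between the two ends of the chain. In the same step C6-N2 drops to a double bond, C5-C3 drops to a single bond, and N7-C5 rises to a double bond. The product is a neutral ring of five atoms. In that ring C6 has C3 as a third neighbour, and the methylene carbon C3 is the one ring atom that bears hydrogen.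

This reaction's class has a card (a summary in numbers, counted over reactions of one class), which rests on 34 reactions of our own computing; each is, as drawn, a 1,5-electrocyclisation of an N-vinyl nitrile imine; they all start from an N-vinyl nitrile imine with phenyl on the nitrile carbon and a group on the vinyl carbon that bears nitrogen. All energies here are electronic, at ωB97M-V/def2-TZVP//B3LYP-D3(BJ)/def2-SVP in the gas phase, and a barrier is measured from the minimum at the reactant end of the path. The barriers on the card centre on a median of 13.3 kcal/mol and, for eight of ten, stay between 11.8 kcal/mol and 14.4 kcal/mol. On its own members, one left out at a time, the card's estimate errs by 0.8 kcal/mol on the mean and stays within two kcal/mol for 91% of them. Left out in its turn, this reaction is given 13.3 kcal/mol. Calculated, this reaction's barrier is 13.6 kcal/mol. That lies inside the span of the card's middle eight tenths. At 0.3 kcal/mol too low, the estimate's miss is smaller than the card's mean error of 0.8 kcal/mol. At the saddle point, in eight of ten of the card's reactions C6-C3 measures between 2.39 Å and 2.45 Å; the card's estimate is 2.42 Å, the calculated length 2.40 Å.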